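In `Brc1ccc(/[CH:5]=[CH:9]/[CH2:2][O:7][CH:8]=[CH2:1])cc1>>Brc1ccc([C@@H:5]([CH2:1][CH:8]=[O:7])[CH:9]=[CH2:2])cc1`, the bond to make is C1-C5 and the bond to break is O7-C2. The step drawn here, read from left to right, is a Claisen-type [3,3]-sigmatropic rearrangement of an allyl vinyl or allyl aryl ether, sulfide or amine.

The reactant, `[CH2:1]=[CH:8][O:7][CH2:2]/[CH:9]=[CH:5]/c1ccc(Br)cc1`, is one open chain with a para-bromophenyl ring at one end and a vinyl group at the other. Oxygen O7 links the two parts. On one side of O7 stands the vinyl group, with C8 bonded to O7 and double-bonded to the terminal methylene C1. On the other side stands the methylene C2, joined to C9, and C9 is double-bonded to C5. That C9-C5 double bond is drawn trans. C5 carries the aryl ring and one hydrogen, C9 and C8 carry one hydrogen each, and C1 carries two. So the two carbon ends that have to meet are a bare methylene, C1, and an aryl-bearing carbon, C5. The ring and its bromine lie outside the reacting atoms.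

Four further bonds change order. C8-O7 rises to a double bond and C2-C9 rises to a double bond, while C1-C8 drops to a single bond and C9-C5 drops to a single bond. At the saddle point the six reacting atoms form a ring in the sequence C1, C8, O7, C2, C9, C5, in a boat shape.

The product, `[CH2:2]=[CH:9][C@H:5]([CH2:1][CH:8]=[O:7])c1ccc(Br)cc1`, is again an open chain. New in it are an aldehyde at C8, with O7 as its carbonyl oxygen, and a terminal vinyl group made of C9 and C2. C5 is now a stereocentre, drawn as one configuration, and bears the aryl ring, one hydrogen, that vinyl group and the methylene C1, itself bonded to the aldehyde carbon.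

On geometries from B3LYP-D3(BJ)/def2-SVP throughout: electronic energies in the gas phase, with barriers from the reactant at its lowest located minimum. The barrier of this step: 39.9 kcal/mol at M06-2X/def2-TZVP; 37.9 kcal/mol at ωB97M-V/def2-TZVP; the move, -2.0 kcal/mol. In its class, 2,091 steps computed alike, the same change comes to -1.1 kcal/mol in the median and to between -1.6 kcal/mol and -0.2 kcal/mol in eight of ten: this step lies under the lower end of that span. In eight of ten or more of these steps the class's median, added to the barrier at M06-2X/def2-TZVP, gave the barrier at ωB97M-V/def2-TZVP to within 0.9 kcal/mol: on a next step of the class computed alike allow for that much. This step's own sum, 38.8 kcal/mol, misses its barrier at ωB97M-V/def2-TZVP by 0.9 kcal/mol: within the allowance.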